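Which bonds have to be made and broken, between which labelled atoms, in `C[C:6]1(C)[N:8]=[N:3][C:1](C[N+](=O)[O-])(C[N+](=O)[O-])[S:7]1>>C[C:6](C)=[S+:7][C-:1](C[N+](=O)[O-])C[N+](=O)[O-].[N:8]#[N:3]`, and what stands on each side of the step?

The step drawn here, read from left to right, is a loss of dinitrogen from a 2,5-dihydro-1,3,4-thiadiazole to a reactive thiocarbonyl ylide, which goes on to a thiirane in the Barton-Kellogg olefination.

C6-N8 and N3-C1 break. No new bond joins atoms that are apart in the reactant. C6-S7 rises to a double bond. N8-N3 is drawn double in the reactant and triple on the product side.

The reactant is a single molecule with a five-membered ring of two carbons, two nitrogens and one sulfur. In it, C6 carries two methyl groups and is bonded to N8 and S7. N8 is doubly bonded to N3, and N3 is bonded to C1. C1 is bonded to S7 and carries two methylene groups, each of which ends in a nitro group.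

The product side holds two molecules. One is dinitrogen, made up of N8 and N3 alone. The other is an open chain with S7 between C6 and C1. C6 keeps its place as the carbon with the two methyl groups, now doubly bonded to S7. S7 bears a formal positive charge. C1 bears a formal negative charge, and its three bonds go to S7 and the two methylene groups. Neither C6 nor C1 carries hydrogen: each has four neighbours in the reactant and three in the open chain.

Reaction energies are differences between the separate, relaxed molecules of the two sides; one set of geometries, optimised at B3LYP-D3(BJ)/def2-SVP, serves both levels; the comparison is of electronic energies in the gas phase.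

At B3LYP/def2-SVP this step's reaction energy is 1.0 kcal/mol; at B3LYP-D3(BJ)/def2-SVP it is 6.9 kcal/mol; the shift is +5.9 kcal/mol.

For this class (31 counted steps), the median shift is +5.2 kcal/mol and eight of ten fall between +3.3 kcal/mol and +6.1 kcal/mol; this step is among those counted and lies inside that span.

For a further step in this class, add 5.2 kcal/mol to its reaction energy at B3LYP/def2-SVP to estimate the one at B3LYP-D3(BJ)/def2-SVP, with a margin of 1.9 kcal/mol (how far that span reaches from its median); such a margin covers the move from one level to the other and says nothing of the error left at the second.

For this step the rule yields 1.0 kcal/mol plus 5.2 kcal/mol, that is 6.2 kcal/mol, against 6.9 kcal/mol at B3LYP-D3(BJ)/def2-SVP, 0.7 kcal/mol away, inside the margin. On the same geometries the more reliable ωB97M-V/def2-TZVP gives this step a reaction energy of +4.0 kcal/mol.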